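How much does the barrier of this rearrangement depend on the level of theory?

Let us start with the drawing of the reactant, `[CH2:7]=[C:2](OC)[O:5][CH2:1][C:8](=[CH2:3])c1ccc(Br)cc1`. C2 carries the methoxy group, is double-bonded to the methylene end C7 and is joined to O5. O5 is joined to the methylene C1. C1 is joined to C8, which bears the bromophenyl group and is double-bonded to the methylene end C3. Now compare the product, `[CH2:1]=[C:8]([CH2:3][CH2:7][C:2](=[O:5])OC)c1ccc(Br)cc1`. C7-C3 forms and O5-C1 breaks. C2-O5 rises to a double bond, giving the ester group, and C1-C8 rises to a double bond. C7-C2 drops to a single bond, and C8-C3 drops to a single bond. The step drawn here, read from left to right, is a Claisen-type [3,3]-sigmatropic rearrangement of an allyl vinyl or allyl aryl ether, sulfide or amine.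

The saddle point and the minima on both sides were optimised at B3LYP-D3(BJ)/def2-SVP, and every other level is a single point on those geometries. At the saddle point the reacting atoms form a ring of six atoms, a chair. What does each of the other levels do to the barrier? How high is the barrier at each level? And what energy separates the two sides of the step?

For everything that comes next, energies are given in electronic energy at B3LYP-D3(BJ)/def2-SVP in the gas phase, unless something else is named, and a barrier is counted from the reactant at its lowest located minimum. Take the shifts one at a time, in the order of the level names. To begin, going from B3LYP-D3(BJ)/def2-SVP to B3LYP/6-31G(d)//B3LYP-D3(BJ)/def2-SVP, in electronic energy in the gas phase, moves the barrier, counted from the reactant at its lowest located minimum, by 0.1 kcal/mol, which counts as about the same. Next, going from B3LYP-D3(BJ)/def2-SVP to M06-2X/6-31G(d)//B3LYP-D3(BJ)/def2-SVP, in electronic energy in the gas phase, raises the barrier, counted from the reactant at its lowest located minimum, by 4.0 kcal/mol. Keeping that functional's name and changing the basis set, going from B3LYP-D3(BJ)/def2-SVP to M06-2X/def2-TZVP//B3LYP-D3(BJ)/def2-SVP, in electronic energy in the gas phase, raises the barrier, counted from the reactant at its lowest located minimum, by 5.4 kcal/mol. With another name, going from B3LYP-D3(BJ)/def2-SVP to ωB97M-V/def2-TZVP//B3LYP-D3(BJ)/def2-SVP, in electronic energy in the gas phase, raises the barrier, counted from the reactant at its lowest located minimum, by 4.2 kcal/mol. Finally, going from B3LYP-D3(BJ)/def2-SVP to ωB97X-D/def2-SVP//B3LYP-D3(BJ)/def2-SVP, in electronic energy in the gas phase, raises the barrier, counted from the reactant at its lowest located minimum, by 5.6 kcal/mol.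

Now the barriers themselves, in the same order of levels, with the geometry's own level at the head. Keeping the structures of the saddle point and of the minima on both sides as B3LYP-D3(BJ)/def2-SVP gave them, the barrier in electronic energy above the reactant at its lowest located minimum in the gas phase is 18.2 kcal/mol at B3LYP-D3(BJ)/def2-SVP, 18.3 kcal/mol at B3LYP/6-31G(d), 22.2 kcal/mol at M06-2X/6-31G(d), 23.6 kcal/mol at M06-2X/def2-TZVP, 22.4 kcal/mol at ωB97M-V/def2-TZVP and 23.8 kcal/mol at ωB97X-D/def2-SVP.

That leaves the energy between the two sides. The calculation assigns the step a -36.5 kcal/mol reaction energy in electronic energy between the separate, relaxed molecules of the two sides at B3LYP-D3(BJ)/def2-SVP in the gas phase. It has a -36.6 kcal/mol reaction energy in electronic energy between the separate, relaxed molecules of the two sides at B3LYP/6-31G(d)//B3LYP-D3(BJ)/def2-SVP in the gas phase, and a -35.9 kcal/mol reaction energy in electronic energy between the separate, relaxed molecules of the two sides at M06-2X/6-31G(d)//B3LYP-D3(BJ)/def2-SVP in the gas phase. It also has a -34.2 kcal/mol reaction energy in electronic energy between the separate, relaxed molecules of the two sides at M06-2X/def2-TZVP//B3LYP-D3(BJ)/def2-SVP in the gas phase, and a -37.5 kcal/mol reaction energy in electronic energy between the separate, relaxed molecules of the two sides at ωB97M-V/def2-TZVP//B3LYP-D3(BJ)/def2-SVP in the gas phase. Finally comes a -38.6 kcal/mol reaction energy in electronic energy between the separate, relaxed molecules of the two sides at ωB97X-D/def2-SVP//B3LYP-D3(BJ)/def2-SVP in the gas phase.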